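The bonds that form and break are the first thing to read from the step `[Rh+:5]<-1<-2<-3<-4(<-[c]5([c]1([c]2(C)[c-]4(C)[c]53C)C)C)([O:4]C(C)=[O:3])[N:1](OC)C(c1[cH:6]nc(NCC)n2nc(-c3occc3)nc12)=O>>[Rh+:5]<-1<-2<-3<-45(<-[c]6([c]1([c]4([c-]2(C)[c]36C)C)C)C)(<-[O:4]=C(C)[OH:3])[N:1](C(c1[c:6]5nc(NCC)n2c1nc(n2)-c1occc1)=O)OC`. As drawn, Rh5-C6 and H6-O3 form, and C6-H6 breaks. As drawn, the step is a metalation of an aromatic carbon by rhodium, with the proton passed to a bound carboxylate. The ligands on Rh5 at the start include pentamethylcyclopentadienyl and acetate, and the amide nitrogen N1, carrying its methoxy group, also sits on the metal. The neural network potential OrbMol v2 supplied both geometries and energies. Acetate holds Rh5 through O4, and O3 stays off the metal, facing the hydrogen H6 on C6. The charges drawn on the metal and on its ring cancel, and the complex is neutral. Opening the carboxylate chelate comes before this step and is not in the barrier.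

The forecast saw the drawing, the kind of step and a note on the starting form, and no number. The forecaster took the free oxygen O3 as a well-placed internal base, and judged that closing Rh5-C6 built a five-membered metallacycle through N1, the amide carbon and the adjacent ring carbon, with little strain. It reasoned that C6, on an electron-poor fused azine beside a ring nitrogen, carried a relatively acidic hydrogen, which favoured a concerted, proton-led saddle point. Against this it weighed the crowded pentamethyl ring, the poor nucleophilicity of the arene, the loss of any contact between O3 and the metal, and the rotation of the amide into plane, and it settled on a moderate barrier. At the transition state it pictured C6-H6 clearly stretched, the hydrogen about midway towards O3, and Rh5-C6 already near bonding. It judged that the strong bond to an electron-poor aryl carbon offset the exchange of anionic acetate for neutral acetic acid, held through O4, and it called the step nearly thermoneutral, perhaps slightly downhill.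

OrbMol v2 aims to copy ωB97M-V/def2-TZVPD, and a small network trained at this level on similar steps corrected the electronic energies. The electronic energies hold no zero-point energy, and a hydrogen moves in this step. The zero is the starting form, in gas-phase electronic energy. The path climbs to a saddle point 17.6 kcal/mol above the start. The path was traced from one starting conformer. The guess of 19.0 kcal/mol for the barrier proved 1.4 kcal/mol too high. Counted from the start, the final form is 1.4 kcal/mol lower, and that form faces a return barrier of 19.0 kcal/mol. For end minus start the guess was -1.0 kcal/mol, 0.4 kcal/mol too high.

Turning to the geometry, Rh5-C6 stands at 2.19 Å at the saddle point, against 2.71 Å in the first minimum and 2.02 Å in the second minimum. The guess of 2.23 Å for Rh5-C6 at the saddle ended up 0.04 Å too long. In the first minimum C6-H6 is 1.08 Å, at the transition state 1.35 Å. On C6-H6 at the saddle point the forecaster said 1.37 Å, which is 0.02 Å too long. At the saddle point H6-O3 is 1.34 Å, in the second minimum 0.98 Å, and at the transition state the angle C6-H6-O3 comes to 155°. Rh5-O4 moves from 2.07 Å in the first minimum to 2.11 Å at the transition state and to 2.17 Å in the second minimum. At the transition state the angle O4-Rh5-C6 comes to 102°, and the angle N1-Rh5-C6 runs from 79° at the saddle to 78° in the second minimum.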